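On seeing `N[C:9]1=[N:3][CH2:1][C:2](=O)[N:8]=[CH:7]1` next to `[CH2:1]=[N:3]/[C:9](N)=[CH:7]\[N:8]=[C:2]=O`, the forecaster thought of a ring opening in which six electrons shift around a six-membered ring. The drawn structures show what has to happen. C1-C2 breaks, the bond between the methylene carbon and the carbonyl carbon. C1-N3 rises to a double bond, and C9-N3 drops to a single bond. C9-C7 rises to a double bond, C7-N8 drops to a single bond, and C2-N8 rises to a double bond. The chain that results carries a methylene imine at one end and an isocyanate group at the other, with the amino group still on C9.

The forecaster reasoned that the all-carbon version of such an opening would be costly, since a strong single bond is traded for one further double bond. It expected several features of this ring to bring the cost down. The forecaster argued that the carbonyl oxygen and N8 could take up electron density as the isocyanate group takes shape. It thought that the amino group on C9 would stabilise the open chain and, in smaller measure, the transition state. Against this, the forecaster judged that the ring would give up some of the delocalisation it enjoys while closed. For the geometry, the forecaster pictured the breaking bond stretched roughly midway between bonded and separated, and it guessed on those grounds that the transition state would be central.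

Now to the computed path. The reacting atoms form a ring of six atoms at the saddle point, and along the path the bonds change in one stage. The bond to watch is the one that breaks. The optimised structures show a C1-C2 distance of 1.52 Å at the reactant end of the path and a C1-C2 distance of 2.05 Å at the transition state. The forecast of 2.15 Å for C1-C2 came out 0.10 Å too long, which counts as a hit.

How high is the climb? A word on conventions: energies are given in electronic energy at ωB97M-V/def2-TZVP//B3LYP-D3(BJ)/def2-SVP in the gas phase, unless something else is named, and a barrier is counted from the minimum at the reactant end of the path. The calculation finds a 39.3 kcal/mol barrier in electronic energy above the minimum at the reactant end of the path at ωB97M-V/def2-TZVP//B3LYP-D3(BJ)/def2-SVP in the gas phase. The blind forecast of 40.0 kcal/mol for the barrier in electronic energy above the minimum at the reactant end of the path at ωB97M-V/def2-TZVP//B3LYP-D3(BJ)/def2-SVP in the gas phase came out 0.7 kcal/mol too high, which counts as a hit. The open chain lies at a reaction energy in electronic energy between the minima at the two ends of the path at ωB97M-V/def2-TZVP//B3LYP-D3(BJ)/def2-SVP in the gas phase that comes to 14.6 kcal/mol.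

What remains is how far the bonds have come at the saddle point. For what is counted here, the charges are IAO charges and the bond orders are of Wiberg's kind, in the IAO basis, at B3LYP-D3(BJ)/def2-SVP. The breaking bond appears as C1-C2 with a bond order of 0.39 at the transition state, and C1-C2 stands at 60% of its change in bond order. Around the ring the calculation has C1-N3 with a bond order of 1.45, C9-N3 with a bond order of 1.38 and C9-C7 with a bond order of 1.26. On the isocyanate side stand C7-N8 with a bond order of 1.40 and C2-N8 with a bond order of 1.54. On the position of the saddle point along the path, the blind forecast that the transition state would be central does not hold: this is a late transition state.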